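The forecaster judged this step to be a cheletropic extrusion of carbon monoxide from a bridged bicyclic ketone. The reactant as drawn is `CCC[C:2]1=[CH:1][C@H:5]2CC[C@@H:6]1[C:3]2=[O:7]`. Its carbonyl carbon C3 forms a one-atom bridge between C5 and C6. The two remaining bridges are the alkene carbons C1 and C2 and a saturated two-carbon chain, and a propyl group stands on C2. The product side is `CCC[C:2]1=[CH:6]CC[CH:5]=[CH:1]1`, a six-membered ring with a conjugated diene, together with `[C-:3]#[O+:7]`. Both C5-C3 and C6-C3 break in this step, C5-C1 and C2-C6 rise to double bonds, C3-O7 rises to a triple bond, and C1-C2 drops to a single bond. O7 stays on C3 throughout, so the departing fragment is the pair C3 and O7.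

The forecaster reasoned that the alkene across from the carbonyl bridge would permit a cyclic electron shift. It argued that a conjugated diene and a free, very stable diatomic should make the reaction strongly exothermic. The forecaster concluded that the barrier would be low for a step that breaks two carbon-carbon bonds. The forecaster assumed that the two breaking bonds would stretch unequally. It reasoned that the propyl group should favour positive or radical character at C2, the neighbour of C6, but was probably mistaken to count this as help to C6, since breaking C6-C3 would put such character on C6 and C1, the ends of an allyl unit. The forecaster pictured the unsubstituted C1 as offering no such help to C5. It expected C6-C3 to lengthen further, and it expected C5-C3 to stay shorter. The forecaster inferred an early transition state from that strongly exothermic balance. Such a transition state should resemble the reactant, with the diene only partly formed.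

How high is the step? For the energies that follow, energies are given in enthalpy at ωB97M-V/def2-TZVP//B3LYP-D3(BJ)/def2-SVP in the gas phase, unless something else is named, and a barrier is counted from the minimum at the reactant end of the path. In the calculation, on the geometries optimised at B3LYP-D3(BJ)/def2-SVP, the saddle point's and those of the minima on both sides, the barrier in enthalpy above the minimum at the reactant end of the path in the gas phase comes to 31.6 kcal/mol at B3LYP-D3(BJ)/def2-SVP, 32.8 kcal/mol at M06-2X/6-311+G(d,p), 33.4 kcal/mol at M06-2X/6-31G(d), 37.6 kcal/mol at ωB97X-D/6-311+G(d,p) and 35.2 kcal/mol at ωB97M-V/def2-TZVP. The blind forecast of 22.0 kcal/mol for the barrier in enthalpy above the minimum at the reactant end of the path at ωB97M-V/def2-TZVP//B3LYP-D3(BJ)/def2-SVP in the gas phase lies 13.2 kcal/mol under the calculated value. The two ends of the path are separated by a reaction energy in enthalpy between the minima at the two ends of the path at ωB97M-V/def2-TZVP//B3LYP-D3(BJ)/def2-SVP in the gas phase that comes to 3.2 kcal/mol. The forecast that the reaction would be strongly exothermic does not hold at this level.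

What does the motion at the saddle point look like? The path has a single stage. The saddle point has a single imaginary frequency of 475i cm-1, and of the stretching of the two breaking bonds in the imaginary mode, C5-C3 makes up 49%. Along the path C5-C3 and C6-C3 change together. The optimised reactant has C5-C3 at 1.55 Å at the reactant end of the path and C6-C3 at 1.55 Å. The saddle point shows C5-C3 at 2.11 Å at the transition state. The forecast of 2.10 Å for C5-C3 is 0.01 Å shorter than the calculated value and counts as a hit. Turning to the other breaking bond, the optimised structure has C6-C3 at 2.10 Å. The forecast of 2.30 Å for C6-C3 is 0.20 Å longer than the calculated value.

For the bonding itself, by bond order is meant the Wiberg bond order in the IAO basis, by charge the IAO charge, at B3LYP-D3(BJ)/def2-SVP. The two breaking bonds carry a bond order of 0.39 for C5-C3 at the transition state and a bond order of 0.40 for C6-C3. The ring bonds show a bond order of 1.39 for C5-C1, a bond order of 1.35 for C2-C6 and a bond order of 1.39 for C1-C2. The departing pair of atoms has a bond order of 2.22 for C3-O7. What do the charges on the departing carbon show? The calculation assigns C3 with a charge of 0.40 e at the reactant end of the path, and then C3 with a charge of 0.19 e at the transition state.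

How far has each breaking bond come? C5-C3 has covered 57% of the way to its product bond order, and C6-C3 has covered 56% of the way to its product bond order. At the transition state, C5-C3 and C6-C3 are about equally far along, and on average the two breaking bonds stand at 57% of their change in bond order at the transition state. The blind forecast that the transition state would be early does not hold: the transition state is central.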